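In the alkyne `[CH:1]#[C:5]C(C)(C)c1cccnc1`, the terminal carbon C1 bears one hydrogen, and the inner carbon C5 is bonded to a carbon that carries two methyl groups and a pyridine ring. In the sulfenic acid `C[S:4][OH:2]`, S4 bears a methyl group and O2, and O2 bears H2. The reaction as drawn is `CC(C)(c1cccnc1)[C:5]#[CH:1].C[S:4][OH:2]>>CC(C)(c1cccnc1)/[CH:5]=[CH:1]/[S@@:4](C)=[O:2]`. As drawn, from left to right, this step is a syn addition of a sulfenic acid to an alkyne over five centres, giving the vinyl sulfoxide. Two bonds form and one breaks. H2 passes from O2 to C5: O2-H2 breaks and C5-H2 forms. C1-S4 forms as well, joining the sulfur of the acid to the terminal carbon of the alkyne. The triple bond between C1 and C5 is drawn as a double bond in the product, where C1 bears S4 and its own hydrogen, and C5 bears the former H2 and the carbon with the two methyl groups. The sulfur-oxygen bond, single in the acid, is drawn double in the product. Across the C1-C5 double bond of `C[S@@:4](=[O:2])/[CH:1]=[CH:5]/C(C)(C)c1cccnc1`, S4 and the carbon with the two methyl groups are drawn trans, and S4 is drawn as a stereocentre of defined configuration. Every structure stays as optimised in the gas phase; a solvent model changes the energy alone; all barriers rest on electronic energies from B3LYP-D3(BJ)/def2-SVP; the zero of every barrier is the separated molecules. This step's barrier stands at 8.6 kcal/mol in the gas phase and at 10.3 kcal/mol in a conductor-like polarizable continuum model of toluene, a shift of +1.7 kcal/mol with the change of medium. In the class as counted, 338 steps, the shift of the barrier has +1.8 kcal/mol as its median and +1.4 kcal/mol to +2.1 kcal/mol as the span of eight in ten; this step is one of the counted; it lies within that span. If a further step of this class is in question, the barrier in the conductor-like model of toluene is estimated as the one in the gas phase plus 1.8 kcal/mol, in most cases within 0.4 kcal/mol, the span's greatest distance from the median; the margin is on the shift alone, not on how true the continuum model is. This step's barrier by the rule is 8.6 kcal/mol plus 1.8 kcal/mol, which is 10.4 kcal/mol; computed in the conductor-like model of toluene, the barrier is 10.3 kcal/mol; the gap, 0.1 kcal/mol, lies inside the margin; with nothing added the gap would be 1.7 kcal/mol.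

How often such an estimate holds was counted on some computed cases of the class; for further cases it may hold less often.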